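`Cl[C:6]([CH:9]=[C:8]=[O:7])=[O:1].FC(F)[CH:4]=[O:2]>>FC(F)[C@H:4]1[O:1][C:6](Cl)=[CH:9][C:8](=[O:7])[O:2]1`

`Cl[C:6]([CH:9]=[C:8]=[O:7])=[O:1].C1COC([CH:4]=[O:2])O1>>Cl[C:6]1=[CH:9][C:8](=[O:7])[O:2][C@@H:4](C2OCCO2)[O:1]1`

The pair shown is made of two reactions of a single class: from left to right as drawn, a [4+2] cycloaddition of an alpha-oxoketene with a carbonyl compound to a 1,3-dioxin-4-one each time.

The single change between the two reactions is the group on C4: a difluoromethyl group in the difluoromethyl member, a 1,3-dioxolan-2-yl group in the 1,3-dioxolan-2-yl member. The left-hand side of each reaction holds two molecules. One, common to both members, is a ketene with the ketene carbon C8 bearing O7 and with C9 bearing an acid chloride carbon, C6, whose carbonyl oxygen is O1. The other is an aldehyde with the carbonyl carbon C4 and the carbonyl oxygen O2. The right-hand side holds one molecule, built on a six-membered ring with two ring oxygens. That ring runs from O1 through C4, O2, C8 and C9 to C6 and back to O1. Two bonds form in both members: O1-C4 and C8-O2. C4-O2 drops to a single bond, O1-C6 drops to a single bond, C9-C8 drops to a single bond, and C6-C9 rises to a double bond. No connection between two atoms is gone. The changed group sits directly on C4, an atom whose bonds change: on the left-hand side it is bonded to the aldehyde carbon, on the right-hand side to the ring carbon between O1 and O2.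

A reaction energy is, for both members, the difference between the separate, relaxed molecules of the two sides, left-hand side subtracted from right-hand side; lower means further towards the negative; at 1.0 kcal/mol or less apart, two reaction energies are too close to call; structures are not part of the comparison: reactants and products are the gas-phase ones in both media; only the medium changes; the reaction energies stay electronic and at B3LYP-D3(BJ)/def2-SVP. In the gas phase the difluoromethyl member shows a reaction energy of -22.3 kcal/mol, the 1,3-dioxolan-2-yl member one of -25.3 kcal/mol: the 1,3-dioxolan-2-yl member is lower in reaction energy by 3.0 kcal/mol. For the reaction energy in a conductor-like polarizable continuum model of acetonitrile the calculation returns -21.4 kcal/mol for the difluoromethyl member and -22.8 kcal/mol for the 1,3-dioxolan-2-yl member: the 1,3-dioxolan-2-yl member is lower in reaction energy by 1.4 kcal/mol. The 1,3-dioxolan-2-yl member's reaction energy less the difluoromethyl member's equals the energy of an exchange on paper, in which the 1,3-dioxolan-2-yl member's reaction runs forwards and the difluoromethyl member's backwards. The shifts from the gas phase to the conductor-like model of acetonitrile are +0.9 kcal/mol (the difluoromethyl member) and +2.5 kcal/mol (the 1,3-dioxolan-2-yl member); the difference was -3.0 kcal/mol and becomes -1.4 kcal/mol: a change of 1.6 kcal/mol. From 468 reactions of this class 824 pairs were formed and counted: by size, reaction energies shift by 1.7 kcal/mol in the median and differences change by 0.5 kcal/mol; eight in ten differences change by no more than 1.1 kcal/mol; of 551 pairs with a lower member in the gas phase, that member is still the lower in the conductor-like model of acetonitrile in 502, the other one in 1, and the call is too close in 48; that count includes this pair. Looking ahead to the next pair of this class, take the difference in the conductor-like model of acetonitrile to be its value in the gas phase: within 1.1 kcal/mol of that value eight times out of ten; the ranking is kept in 502 of 551 ranked pairs; for a single reaction energy the median shift is 1.7 kcal/mol, two times the difference's 0.5 kcal/mol or more; agreement between the two settings is counted; the accuracy of the continuum model is a separate matter. Held against that rule, this pair's difference changes by 1.6 kcal/mol, outside the rule's 1.1 kcal/mol; the 1,3-dioxolan-2-yl member stays the lower member, in the gas phase and in the conductor-like model of acetonitrile.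

How often such an estimate holds was counted on some computed cases of the class; for further cases it may hold less often.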